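Which bonds have to be made and which broken in `CC(C)C[C:2]([C:6](C)=[O:5])=[C:1]=[O:8].CO[C:4]#[CH:3]>>CO[c:4]1[o:5][c:6](C)[c:2](CC(C)C)[c:1](=[O:8])[cH:3]1`? Read the labels with me. You have two bonds to make: O5-C4 joins the ketone oxygen to the alkyne carbon that carries the methoxy group, and C1-C3 joins the ketene carbon to the alkyne carbon that carries the hydrogen. And what has to break? Nothing comes apart outright; the change lies in the bond types. Walk round the new ring and you count six atoms: O5, C4, C3, C1, C2 and C6. O5-C6 drops to a single bond, C6-C2 rises to a double bond, and C2-C1 drops to a single bond. C4-C3, a triple bond in the alkyne, stands as a double bond in the product. What about the substituents? The methyl group stays on C6, the isobutyl group on C2 and the methoxy group on C4, while O8 stays on C1 as the carbonyl oxygen of the ring.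

The step drawn here, read from left to right, is a [4+2] cycloaddition of an alpha-oxoketene with an alkyne to a 4H-pyran-4-one.

What do you want to know now? How high is the saddle point on the way, how much energy lies between the two sides, and how far do those numbers differ from level to level?

The saddle point and the minima on both sides were optimised at B3LYP-D3(BJ)/def2-SVP, and each other level you meet today is a single point on those structures. The level is B3LYP-D3(BJ)/def2-SVP in the gas phase and the energies are given in electronic energy, unless something else is named; a barrier is counted from the separated molecules. Start with the level of the optimisation, where the calculation finds a 7.2 kcal/mol barrier in electronic energy above the separated molecules at B3LYP-D3(BJ)/def2-SVP in the gas phase. And between the two sides? Here you have a reaction energy of -77.1 kcal/mol in electronic energy between the separate, relaxed molecules of the two sides at B3LYP-D3(BJ)/def2-SVP in the gas phase.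

Now keep the structures and take M06-2X/6-311+G(d,p). What is the climb to the saddle point there? The single points come to a 12.4 kcal/mol barrier in electronic energy above the separated molecules at M06-2X/6-311+G(d,p)//B3LYP-D3(BJ)/def2-SVP in the gas phase. For the two sides they give a reaction energy of -71.3 kcal/mol in electronic energy between the separate, relaxed molecules of the two sides at M06-2X/6-311+G(d,p)//B3LYP-D3(BJ)/def2-SVP in the gas phase. Now set the barrier beside the one you started with. In electronic energy in the gas phase, the change from B3LYP-D3(BJ)/def2-SVP to M06-2X/6-311+G(d,p)//B3LYP-D3(BJ)/def2-SVP raises the barrier, counted from the separated molecules, by 5.2 kcal/mol.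

Ask the same questions of PBE0-D3(BJ)/def2-TZVP. For the saddle point you get a 9.5 kcal/mol barrier in electronic energy above the separated molecules at PBE0-D3(BJ)/def2-TZVP//B3LYP-D3(BJ)/def2-SVP in the gas phase. The two sides stand apart by a reaction energy of -78.9 kcal/mol in electronic energy between the separate, relaxed molecules of the two sides at PBE0-D3(BJ)/def2-TZVP//B3LYP-D3(BJ)/def2-SVP in the gas phase. Once again, place the barrier beside the first one. In electronic energy in the gas phase, the change from B3LYP-D3(BJ)/def2-SVP to PBE0-D3(BJ)/def2-TZVP//B3LYP-D3(BJ)/def2-SVP raises the barrier, counted from the separated molecules, by 2.3 kcal/mol.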